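Start with the groups at the reacting atoms in `Fc1c(F)c(F)c([C:2]#[N+:8][S-:4])c(F)c1F.C[C:6]#[C:7]C=O>>C[c:6]1[s:4][n:8][c:2](-c2c(F)c(F)c(F)c(F)c2F)[c:7]1C=O`. C2 of the left-hand molecule carries a pentafluorophenyl ring, and both ring carbons beside the point of attachment bear fluorine. In the second molecule, C6 carries a methyl group and C7 carries an aldehyde group, so each end of the triple bond has one substituent and neither end has a hydrogen. As drawn, from left to right, this step is a 1,3-dipolar cycloaddition of a nitrile sulfide to an alkyne.

The nitrile sulfide is an open chain of three atoms: C2, N8 and S4. C2 is triple-bonded to N8, N8 has a single bond to S4, and as drawn the formal positive charge stands on N8 and the formal negative charge on S4. The two ends of that chain are C2 and S4, and these are the atoms that take up the alkyne. The alkyne offers the two carbons of its triple bond, C6 and C7. The aldehyde carbon is bonded directly to C7, and its carbon-oxygen double bond is untouched in the drawn change.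

Two bonds form, and they pair the atoms in one particular way. C2-C7 joins the carbon bearing the fluorinated ring to the carbon bearing the aldehyde group, and S4-C6 joins the formally negative sulfur to the carbon bearing the methyl group. C2-N8 and C7-C6, the two triple bonds of the left-hand side, are both ring bonds on the right-hand side. The nitrogen-sulfur bond stays in place.

The product is a five-membered ring of S4, N8, C2, C7 and C6, an isothiazole, and its drawing has no formal charges. C2 now bears the pentafluorophenyl ring, C7 the aldehyde group and C6 the methyl group.

Counted from the separated molecules; in this class two molecules meet at the saddle point; all at B3LYP-D3(BJ)/def2-SVP, geometries and harmonic frequencies too, as ideal gases at 298.15 K and 1 atm each. The Gibbs free energy of activation is the electronic barrier plus the changes in zero-point energy and thermal enthalpy, plus the entropy term, which is minus the temperature times the change in entropy. This reaction's barrier: 2.9 kcal/mol in electronic energy, 16.7 kcal/mol in free energy; the correction is +13.8 kcal/mol. The entropy term alone comes to +13.3 kcal/mol: at the saddle point two molecules move as one unit, and free motion has turned into vibration. 337 reactions of the class are counted: their median correction is +12.0 kcal/mol, and four of five run from +10.6 kcal/mol to +13.8 kcal/mol; here it lies at the upper end of that range. A margin of 1.8 kcal/mol around the electronic barrier plus 12.0 kcal/mol took in at least four in five of these reactions: keep it for a further reaction. For this reaction the sum is 14.9 kcal/mol, the computed barrier 16.7 kcal/mol: a gap of 1.8 kcal/mol, inside the margin.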